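Which bonds are made and broken in `C[C:2](C)([CH2:8]C1OCCO1)[N+:5](=[O:1])[O-:4]>>C[C:2](C)=[CH:8]C1OCCO1.[N:5](=[O:1])[OH:4]`, and what barrier does the step carry? As drawn, from left to right, this step is a five-centre loss of nitrous acid from a nitroalkane. The bonds to be made and broken involve one chain of atoms, H8, C8, C2, N5, O4: H8-O4 forms, H8-C8 breaks and C2-N5 breaks. The reactant is a single molecule. C2 bears two methyl groups, the nitro nitrogen N5 and the methylene carbon C8. C8 bears H8, a second hydrogen and a five-membered ring of three carbons and two oxygens, attached through the ring carbon between the two oxygens. N5 carries a formal positive charge and bears O1, drawn double, and O4, drawn single with a formal negative charge. In the alkene product C8-C2 rises to a double bond, and C8 bears one hydrogen beside the ring. In nitrous acid O4 bears the former H8, and N5 and O4 carry no formal charge. The class here is one where one molecule passes through the saddle point; the barriers stand above the reactant at its lowest located minimum, and B3LYP-D3(BJ)/def2-SVP, gas phase, supplied energies, geometries and harmonic frequencies. The energy that vibrations keep at absolute zero, the zero-point energy, differs between starting point and saddle point: that difference is added to the electronic barrier. This step's barrier is 43.0 kcal/mol in electronic energy and 37.4 kcal/mol with zero-point energy: a correction of -5.6 kcal/mol. The corrections of 94 counted steps of the class have a median of -5.3 kcal/mol; four fifths lie from -5.5 kcal/mol to -4.9 kcal/mol; the step told here lies under that range. A margin of 0.4 kcal/mol around the electronic barrier less 5.3 kcal/mol took in at least four in five of these steps: keep it for a further step. For this step the median correction gives 37.7 kcal/mol, the computed barrier 37.4 kcal/mol: a gap of 0.3 kcal/mol, inside the margin; the margin is the longer of that range's two sides from the median, so a step beyond the end nearer the median can still lie inside it.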